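How far along its path does the saddle point of this step lie, how does that go with the reaction energy inside its class and from class to class, and does this step go with its class?

At the reactant end of the path, before any bond has started to change, the two partners are still two molecules, and the whole step as drawn is `C/[N+:8]([CH2-:5])=[CH:7]/C#N.CS(=O)(=O)/[CH:2]=[CH:6]/C>>CS(=O)(=O)[C@@H:2]1[C@@H:7](C#N)[N:8](C)[CH2:5][C@H:6]1C`. As drawn, from left to right, this step is a 1,3-dipolar cycloaddition of an azomethine ylide to an alkene.

The ylide is `C/[N+:8]([CH2-:5])=[CH:7]/C#N`. Its reacting atoms run C5, N8, C7 along a chain. C5 is a methylene end with two hydrogens and a formal negative charge, and it is bonded to N8. N8 bears a formal positive charge and a methyl group, and it is joined to C7 by a double bond. C7 carries one hydrogen and the cyano group.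

The alkene is `CS(=O)(=O)/[CH:2]=[CH:6]/C`. Its double bond joins C2 and C6. C2 carries one hydrogen and a methylsulfonyl group, attached through sulfur, and that sulfur holds two oxygens and a methyl group. C6 carries one hydrogen and a methyl group. The methylsulfonyl and methyl groups are drawn trans across the double bond.

Two bonds form in this step. C7-C2 joins the cyano-bearing carbon of the ylide to the sulfonyl-bearing carbon of the alkene. C5-C6 joins the methylene end of the ylide to the methyl-bearing carbon of the alkene. C2-C6 and C7-N8 each drop to a single bond. C5-N8 is drawn as a single bond on both sides of the reaction. No bond breaks as drawn.

The product is `CS(=O)(=O)[C@@H:2]1[C@@H:7](C#N)[N:8](C)[CH2:5][C@H:6]1C`. It is a five-membered ring of one nitrogen and four carbons. Going round it, C2 is bonded to C7, C7 to N8, N8 to C5, C5 to C6, and C6 back to C2. The groups of the two partners stay where they stood: the cyano group on C7, the methylsulfonyl group on C2, a methyl group on C6 and a methyl group on N8. The formal charges of the ylide are gone, and N8 is a neutral amine nitrogen. C2, C6 and C7 are drawn as stereocentres. The transition state on this path has the endo shape.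

At B3LYP-D3(BJ)/def2-SVP in the gas phase: electronic energies, counted from the complex of the two partners; a bond's progress is the share made of its change in Wiberg bond order between the path's two ends. 4.6 kcal/mol up to the saddle point, -40.3 kcal/mol from end to end of the path. The saddle point in numbers: C7-C2 2.55 Å (bond order 0.20) and C5-C6 2.29 Å (bond order 0.32). At the saddle point the two forming bonds have come 25% of their way on the mean; its class, 258 steps computed alike, has a median of 27%, with eight of ten from 20% to 30%: this step lies inside that span. Of these steps the half with a reaction energy of -43.0 kcal/mol or under has its saddle points at a median of 26%, the other half at 27%: in this class the two halves do not part clearly; this step is of the less downhill half. From class to class: of the 87 classes computed alike, the third whose median reaction energies are the most downhill (-107.9 kcal/mol to -31.5 kcal/mol) has its classes' saddle points at a median of 27%, the middle third 39%, the third at the uphill end (-9.5 kcal/mol to +39.7 kcal/mol) 51%; this step's class, at -43.0 kcal/mol, is of the first third; for related steps textbooks know this direction, the more downhill the earlier the saddle point, as the Hammond postulate. For steps of this kind the more reliable ωB97M-V/def2-TZVP puts the reaction energy about 9 kcal/mol lower than B3LYP-D3(BJ)/def2-SVP does, which would make it about -49 kcal/mol for this step. At ωB97M-V/def2-TZVP the median reaction energy for this step's class would be about -52 kcal/mol in place of -43.0 kcal/mol.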